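The forecaster judged the tether to be the heart of the matter on seeing this step: `FC(F)(F)C(F)(F)[C:5](COC/[CH:2]=[CH:9]/[CH:8]=[CH2:1])=[CH2:3]>>FC(F)(F)C(F)(F)[C@@:5]12COC[C@H:2]1[CH:9]=[CH:8][CH2:1][CH2:3]2`.

The step drawn here, read from left to right, is an intramolecular Diels-Alder reaction.

Let us read the drawing slowly before we reach for any energy. Along the chain we have C1, C8, C9 and C2, with double bonds at C1-C8 and C9-C2. C3-C5 is the third double bond, and C5 also carries the perfluoroethyl group. From C5, a methylene group, the ether oxygen and a second methylene group lead across to C2. We connect the ends on the board: C1-C3 forms and C2-C5 forms. C8-C9 rises to a double bond, while C1-C8, C9-C2 and C3-C5 each drop to a single bond. The product has a five-membered ring holding the ether oxygen, fused to a six-membered ring holding the one remaining double bond. The path we follow has a trans ring fusion at its saddle point.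

The forecaster reasoned that a trans fusion with so short a tether would force the tether into an extended shape. That shape should push the barrier up. The forecaster argued that the perfluoroethyl group on C5 would make C3 the more electrophilic end of its double bond. It also reasoned that the group would get in the way of the C2-C5 contact. The forecaster expected C1-C3 to be the short contact at the saddle point, and it expected C2-C5 to stay long. The forecaster concluded that one bond fairly advanced and the other lagging would make a central transition state.

Now we turn to the calculation, and we fix our terms first: what follows is free energy (low modes after Grimme, 1 M) at ωB97M-V/def2-TZVP on geometries from B3LYP-D3(BJ)/def2-SVP in the gas phase wherever nothing else is named, with each barrier counted from the minimum at the reactant end of the path. How high is the climb on this path? Keeping the structures of the saddle point and of the minima on both sides as B3LYP-D3(BJ)/def2-SVP gave them, the barrier in free energy (low modes after Grimme, 1 M) above the minimum at the reactant end of the path in the gas phase is 20.7 kcal/mol at B3LYP-D3(BJ)/def2-SVP, 26.2 kcal/mol at B3LYP/6-31G(d), 20.7 kcal/mol at B3LYP-D3(BJ)/6-31G(d), 22.1 kcal/mol at M06-2X/6-31G(d) and 25.6 kcal/mol at ωB97M-V/def2-TZVP. The blind forecast of 29.0 kcal/mol for the barrier in free energy (low modes after Grimme, 1 M) above the minimum at the reactant end of the path at ωB97M-V/def2-TZVP//B3LYP-D3(BJ)/def2-SVP in the gas phase came out 3.4 kcal/mol too high.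

The other end of the path comes next, and here we write down a reaction energy in free energy (low modes after Grimme, 1 M) between the minima at the two ends of the path at ωB97M-V/def2-TZVP//B3LYP-D3(BJ)/def2-SVP in the gas phase that comes to -26.4 kcal/mol. Walking from reactant to product, we note that the path runs in one stage.

Let us stop at the saddle point and take the new bonds one at a time. The optimised structure has C1-C3 at 2.25 Å at the transition state, and we set beside it C1-C3 at 1.56 Å at the product end of the path. The blind forecast of 2.15 Å for C1-C3 at the transition state came out 0.10 Å too short, which counts as a hit.

Now the partner bond, where the same structure has C2-C5 at 2.23 Å, and the finished ring has C2-C5 at 1.55 Å at the product end of the path. The blind forecast of 2.50 Å for C2-C5 at the transition state came out 0.27 Å too long.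

Lengths are one ruler, and we want a second one for how far each bond has come: by bond order is meant the Wiberg bond order in the IAO basis, by charge the IAO charge, at B3LYP-D3(BJ)/def2-SVP. We begin with the bonds already present in the reactant, where the saddle point shows a C8-C9 bond order of 1.37 at the transition state and a C1-C8 bond order of 1.52. Beside these on the board we write a C9-C2 bond order of 1.49 and a C3-C5 bond order of 1.48.

Then the two new bonds, for which the computed structure carries a C1-C3 bond order of 0.38 and a C2-C5 bond order of 0.32. Measured against the whole journey, C1-C3 stands at 38% of its change in bond order, and C2-C5 stands at 33% of its change in bond order. On average the two forming bonds stand at 36% of their change in bond order.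

That brings us to the look of the saddle point as a whole, and the blind forecast that the transition state would be central does not hold: the transition state is early.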